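Two cycloadditions are compared here, and they share one partner, the fluorinated diene `C=CC(=C)F`. It adds across the carbon-nitrogen double bond of an imine, as drawn for the cyclopropyl member: `F[C:4]([CH:2]=[CH2:3])=[CH2:8].C/[N:1]=[CH:6]/C1CC1>>C[N:1]1[CH2:8][C:4](F)=[CH:2][CH2:3][C@H:6]1C1CC1`. The 1,3-dioxolan-2-yl member carries the imine `C/[N:1]=[CH:6]/C1OCCO1` in its place, and the rest of the drawing stays alike. Fluorine sits on C4, a methyl group sits on N1, and the group that varies sits on C6. C6 is itself a reacting atom: two bonds form, C3-C6 and C8-N1, and they close a six-membered ring. In the drawn product, C6-N1 drops to a single bond, C3-C2 and C4-C8 drop to single bonds, and C2-C4 rises to a double bond.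

The forecaster reasoned that the diene would supply the electrons and the imine would accept them. It expected the two oxygens of the 1,3-dioxolan-2-yl group to drain density from C6 and to make that carbon a better acceptor. The forecaster thought that the cyclopropyl ring would act as a mild donor toward C6. The forecaster concluded that the 1,3-dioxolan-2-yl member would have the lower barrier, and it guessed a size for the gap between the two.

Here the level is ωB97M-V/def2-TZVP//B3LYP-D3(BJ)/def2-SVP in the gas phase, energies are told in electronic energy and a barrier is measured from the separated molecules, save where something else is named. The blind forecast that the 1,3-dioxolan-2-yl member would have the lower barrier holds: the barrier in electronic energy above the separated molecules at ωB97M-V/def2-TZVP//B3LYP-D3(BJ)/def2-SVP in the gas phase for the cyclopropyl member, 31.2 kcal/mol, is higher than that for the 1,3-dioxolan-2-yl member, 27.8 kcal/mol. As to the size of the difference, the blind forecast of 1.5 kcal/mol for the gap by which the 1,3-dioxolan-2-yl member would lie below the other, both barriers taken in electronic energy above the separated molecules at ωB97M-V/def2-TZVP//B3LYP-D3(BJ)/def2-SVP in the gas phase, came out 1.9 kcal/mol too small, which counts as a hit. In the calculation, the barrier in electronic energy above the separated molecules at ωB97M-V/def2-TZVP//B3LYP-D3(BJ)/def2-SVP in the gas phase of the cyclopropyl member lies 3.4 kcal/mol above that of the 1,3-dioxolan-2-yl member.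

The next place to look is the transition state of each member, where the reacting atoms form a ring of six atoms, endo in shape. At C6, the atom that bears the varied group, the new bond is C3-C6. In the optimised structures, C3-C6 at the transition state of the 1,3-dioxolan-2-yl member, 2.12 Å, is shorter than that bond at the transition state of the cyclopropyl member, 2.20 Å. Bond orders are Wiberg bond orders in the IAO basis, at B3LYP-D3(BJ)/def2-SVP. On that scale, the share of its change in bond order that C3-C6 has made at the transition state of the 1,3-dioxolan-2-yl member, 42%, and that at the transition state of the cyclopropyl member, 40%, are about the same.

The other new bond is C8-N1, between the methylene end of the diene and the imine nitrogen. Here C8-N1 at the transition state of the cyclopropyl member, 2.02 Å, is shorter than that bond at the transition state of the 1,3-dioxolan-2-yl member, 2.14 Å, and the share of its change in bond order that C8-N1 has made at the transition state of the 1,3-dioxolan-2-yl member, 37%, is smaller than that at the transition state of the cyclopropyl member, 45%. Placed on the path, the transition state of the 1,3-dioxolan-2-yl member is early, and the transition state of the cyclopropyl member is central. For the end of the step, the reaction energy in electronic energy between the separate, relaxed molecules of the two sides at ωB97M-V/def2-TZVP//B3LYP-D3(BJ)/def2-SVP in the gas phase for the cyclopropyl member, -32.1 kcal/mol, is higher than that for the 1,3-dioxolan-2-yl member, -34.8 kcal/mol.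

Does the C8-N1 distance at the transition state go along with the barrier in this pair?

In this pair the lower barrier in electronic energy above the separated molecules at ωB97M-V/def2-TZVP//B3LYP-D3(BJ)/def2-SVP in the gas phase goes with the longer C8-N1 distance at the transition state.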